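Which bonds have to be made and broken in the step `COC(=O)[C@@:1]12[C@](C)(SC)C[C@@H:5]([CH:7]=[N:3]1)[N:2]=[N:9]2>>COC(=O)[C:1]1=[N:3][CH:7]=[CH:5]C[C@@]1(C)SC.[N:2]#[N:9]`?

C1-N9 and N2-C5 are the two bonds that break, and no two atoms that stand apart in the reactant become bonded in the products. The step drawn here, read from left to right, is a retro-Diels-Alder loss of dinitrogen from the bridged adduct of an azine and an alkene or allene.

The reactant `COC(=O)[C@:1]12[N:3]=[CH:7][C@H:5](C[C@@]1(C)SC)[N:2]=[N:9]2` is a bicyclic cage with C1 and C5 as its bridgeheads. Three two-atom bridges span them: N9 and N2 joined by a double bond, N3 and C7 joined by a double bond, and a two-carbon bridge made of a methylene and a quaternary carbon. Each pair of bridges closes a six-membered ring. N2 and N9 leave as the molecule `[N:2]#[N:9]`, in which N9-N2 rises to a triple bond. The remainder is `COC(=O)[C:1]1=[N:3][CH:7]=[CH:5]C[C@@]1(C)SC`, with a single six-membered ring that holds C1, N3, C7, C5, the methylene and the quaternary carbon. In that ring C1-N3 rises to a double bond, C7-N3 drops to a single bond, and C5-C7 rises to a double bond. The methyl ester group stands on C1, and one hydrogen stands on each of C5 and C7. The quaternary carbon is bonded to C1 and bears a methyl group and a methylthio group. The reactant carries three stereocentres: C1, C5 and the quaternary carbon. The ring of the product carries one, the quaternary carbon.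

The class is one in which one molecule becomes two; geometries, harmonic frequencies and energies are all computed at B3LYP-D3(BJ)/def2-SVP in the gas phase; both reaction energies are taken between the separate, relaxed molecules of the two sides, the reactant side's energy being taken off the product side's. This step's reaction energy: -36.5 kcal/mol in electronic energy, -40.2 kcal/mol with zero-point energy; the correction is -3.7 kcal/mol. Every vibration keeps some energy even at absolute zero, its zero-point energy; where one molecule splits, some of its vibrations turn into translation and rotation of the two parts, which takes from the product side's zero-point energy. Across all classes, over 8,144 computed steps in which one molecule becomes two (none larger than 24 non-hydrogen atoms), the middle one of the corrections is -3.8 kcal/mol; four in five stay between -5.0 kcal/mol and -2.4 kcal/mol; where no class is known, take 3.8 kcal/mol off the electronic reaction energy and keep a margin of 1.4 kcal/mol. Counting this class alone, 538 steps give a median correction of -4.1 kcal/mol, four in five between -4.4 kcal/mol and -3.8 kcal/mol; the step told here stands over that range. To estimate the reaction energy with zero-point energy of a further step of this class, take 4.1 kcal/mol off its electronic reaction energy and allow 0.3 kcal/mol, that range's farthest reach from its median; such a margin covers the correction alone and says nothing of how accurate either reaction energy is. On this step the coarser rule gives -40.3 kcal/mol against -40.2 kcal/mol computed: 0.1 kcal/mol apart, inside the coarser rule's margin of 1.4 kcal/mol. The class's rule on this step: -36.5 kcal/mol less 4.1 kcal/mol gives -40.6 kcal/mol, 0.4 kcal/mol from the computed -40.2 kcal/mol, outside the class's margin of 0.3 kcal/mol; on this step the rule by the count of molecules is the closer of the two.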